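`[H]/N=[CH:1]\[C:6](=[O:8])/[CH:7]=[C:3](/N)O`

Let us start with what has to be made and what has to be broken. C3-C1 forms and C6-C1 breaks, and that is the skeleton of the whole step. We draw the reactant, `[H]/N=[CH:1]\[C:6](=[O:8])/[CH:7]=[C:3](/N)O`, and read it off. The imine carbon C1 is bonded to the carbonyl carbon C6, which carries O8. C6 is joined to C7, and C7 is double-bonded to C3, the carbon that bears the amino and the hydroxyl group. In the product, `[H]/N=[CH:1]\[C:3](N)(O)[CH:7]=[C:6]=[O:8]`, C1 has left C6 and now stands on C3. C3-C7 drops to a single bond, and C6-C7 rises to a double bond. What remains at that end is a ketene unit made of C7, C6 and O8, while C3 now has four single bonds. The imine group migrates across C7, from one neighbour of that carbon to the other.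

At the saddle point, four of the five labelled atoms form a ring, namely C1, C3, C7 and C6, and O8 stays outside it while its bond to C6 changes as well.

Now we need energies, and a convention for them: energies are given in electronic energy at B3LYP-D3(BJ)/def2-SVP in the gas phase, unless something else is named, and a barrier is counted from the minimum at the reactant end of the path. The saddle point and the minima on both sides of it were optimised at B3LYP-D3(BJ)/def2-SVP, and each of the other levels is a single point on those structures.

How high is the barrier for this migration, and how does the number differ from one level to the next? What does the reaction energy come to at each of them?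

The barriers come ahead of the rest: keeping the structures of the saddle point and of the minima on both sides as B3LYP-D3(BJ)/def2-SVP gave them, the barrier in electronic energy above the minimum at the reactant end of the path in the gas phase is 61.3 kcal/mol at B3LYP-D3(BJ)/def2-SVP, 62.4 kcal/mol at B3LYP/def2-SVP, 64.2 kcal/mol at M06-2X/def2-TZVP and 63.2 kcal/mol at ωB97M-V/def2-TZVP.

Next we take the reaction energies, starting with the geometry's own level, where the calculation finds a 14.2 kcal/mol reaction energy in electronic energy between the minima at the two ends of the path at B3LYP-D3(BJ)/def2-SVP in the gas phase. Beside it we write a 14.7 kcal/mol reaction energy in electronic energy between the minima at the two ends of the path at B3LYP/def2-SVP//B3LYP-D3(BJ)/def2-SVP in the gas phase. Then comes a 10.7 kcal/mol reaction energy in electronic energy between the minima at the two ends of the path at M06-2X/def2-TZVP//B3LYP-D3(BJ)/def2-SVP in the gas phase. The remaining entry on the board is a 10.3 kcal/mol reaction energy in electronic energy between the minima at the two ends of the path at ωB97M-V/def2-TZVP//B3LYP-D3(BJ)/def2-SVP in the gas phase.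

That leaves the shifts of the barrier against the geometry's own level. For this saddle point, going from B3LYP-D3(BJ)/def2-SVP to M06-2X/def2-TZVP//B3LYP-D3(BJ)/def2-SVP, in electronic energy in the gas phase, raises the barrier, counted from the minimum at the reactant end of the path, by 2.8 kcal/mol. Likewise, going from B3LYP-D3(BJ)/def2-SVP to ωB97M-V/def2-TZVP//B3LYP-D3(BJ)/def2-SVP, in electronic energy in the gas phase, raises the barrier, counted from the minimum at the reactant end of the path, by 1.9 kcal/mol.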